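`c1ccc([C:3]#[N+:9][S-:2])cc1.CO[C:8]#[CH:6]`

Two new bonds have to be made: C3-C6 and S2-C8. No bond has to break outright, but C3-N9 and C6-C8, both drawn as triple bonds in the reactants, end up as bonds inside a ring. In `[S-:2][N+:9]#[C:3]c1ccccc1`, C3 carries the phenyl ring, and the chain runs on through N9 to S2. In `[CH:6]#[C:8]OC`, the methoxy group is attached to C8, and C6 carries the hydrogen. The atoms C3, N9 and S2 of one molecule add across the triple bond of the other. The product `COc1cc(-c2ccccc2)ns1` has a five-membered ring.

Anyone planning this reaction wants one number: how high is the barrier? But high above what? And how much does that number move when the method changes?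

To fix the terms, energies are given in electronic energy at ωB97M-V/def2-TZVP//B3LYP-D3(BJ)/def2-SVP in the gas phase, unless something else is named, and a barrier is counted from the separated molecules. For this step, the calculation finds a barrier of 11.1 kcal/mol in electronic energy above the separated molecules at ωB97M-V/def2-TZVP//B3LYP-D3(BJ)/def2-SVP in the gas phase. The minimum at the start of the path is a starting point of its own, and from there the step has a barrier of 17.3 kcal/mol in electronic energy above the complex of the two partners at ωB97M-V/def2-TZVP//B3LYP-D3(BJ)/def2-SVP in the gas phase.

The gap between the two starting points can also be read on the method that produced the geometries. Counted from the complex of the two partners the barrier in electronic energy at B3LYP-D3(BJ)/def2-SVP in the gas phase is 7.9 kcal/mol higher than counted from the separated molecules. The depth of the complex is no sharp number here: in a double-zeta basis close partners borrow each other's basis functions, and that lowers both the complex and the transition state by a few kcal/mol against the separated molecules.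

Now the method. What happens to the barrier when the structures stay fixed and only the energy calculation changes? Side by side, keeping the structures of the saddle point and of the minima on both sides as B3LYP-D3(BJ)/def2-SVP gave them, the barrier in electronic energy above the separated molecules in the gas phase is 8.0 kcal/mol at B3LYP-D3(BJ)/def2-SVP, 11.2 kcal/mol at M06-2X/6-31G(d), 12.9 kcal/mol at M06-2X/def2-TZVP and 11.1 kcal/mol at ωB97M-V/def2-TZVP. Taking the geometry's own method as the reference, in electronic energy in the gas phase, the change from B3LYP-D3(BJ)/def2-SVP to M06-2X/6-31G(d)//B3LYP-D3(BJ)/def2-SVP raises the barrier, counted from the separated molecules, by 3.2 kcal/mol. Against that same reference, in electronic energy in the gas phase, the change from B3LYP-D3(BJ)/def2-SVP to M06-2X/def2-TZVP//B3LYP-D3(BJ)/def2-SVP raises the barrier, counted from the separated molecules, by 4.9 kcal/mol.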